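I start with the drawing: `c1cccc(Cl)c1S(=O)(/[CH:4]=[CH:7]\c1c(nccc1)Cl)=O.[CH:6]1=[CH:8][CH:9]=[CH:2]C1>>c1([C@H:7]2[C@@H:4](S(=O)(=O)c3ccccc3Cl)[C@H:6]3C[C@@H:2]2[CH:9]=[CH:8]3)c(Cl)nccc1`. On the left stand two molecules. One is the substrate, an alkene with C4 and C7 as its carbons. C4 carries the sulfonyl group, and the sulfur carries a benzene ring with a chlorine on it. C7 carries a pyridine ring, with a chlorine beside the ring nitrogen. The other molecule is the cyclopentadiene, a five-membered ring. Its double bonds are C2-C9 and C8-C6. Its remaining ring atom is a methylene carbon between C2 and C6. On the right stands one product. I read off the changes. C7-C2 forms. C4-C6 forms. C4-C7 falls to a single bond. C2-C9 becomes a single bond, and so does C8-C6. C9-C8 becomes a double bond.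

In kind, the step is a Diels-Alder reaction.

Before I touch a number, I go through a forecast. The forecaster was given the structures, the bonds that change, the method and the questions, and no number. The forecaster reasoned that the sulfonyl group would lower the acceptor orbital of the alkene. It reasoned that the largest coefficient would fall on C7. The forecaster judged the pyridine ring on C7 to be electron-poor as well. It argued that the ortho chlorine and the cis sulfonyl neighbour would twist that ring out of good conjugation with the alkene. The forecaster concluded that the polarising effect of that ring should be weaker than that of the sulfone. The forecaster expected an asynchronous transition state with C7-C2 running ahead of C4-C6. It thought the sulfonyl centre would discourage close approach at C4 and would lengthen that bond further. The forecaster assumed the ring on C7 would limit the asynchrony somewhat.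

For the barrier the forecaster pictured cyclopentadiene as a reactive diene, planar in advance. Substitution at both alkene carbons should raise the cost, since the dienophile would lose some conjugation. The forecaster argued that dispersion and electrostatic contact of the large rings and sulfonyl oxygens with the diene would offset this in the gas phase. It assumed that the electron-poor pyridine would add slightly to the activation. The forecaster judged that a balance of these effects would fix the barrier.

Now I turn to the calculation, and I take the energy.

OrbMol v2 (a neural network potential) gave both geometries and energies. The potential imitates ωB97M-V/def2-TZVPD. Geometries and energies both carry a correction from a small network trained on similar steps at the potential's target DFT level. Barriers are counted from the separate molecules, in gas-phase electronic energy.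

Between the two drawn sides I get a -30.1 kcal/mol reaction energy between the separated, relaxed molecules of both sides. Next comes the climb to the saddle point, and the computation yields a 14.8 kcal/mol barrier. The blind forecast of 13.0 kcal/mol for the barrier lay 1.8 kcal/mol too low. The barrier rests on one starting conformer.

Next I want the saddle point itself. Bond orders (Wiberg) and charges were computed with GFN2-xTB. In the alkene of the substrate the transition state shows a bond order of 1.47 for C4-C7 at the saddle. In the ring of the cyclopentadiene the same structure shows a bond order of 1.47 for C2-C9, a bond order of 1.45 for C8-C6 and a bond order of 1.40 for C9-C8. The new contacts carry a bond order of 0.29 for C7-C2 and a bond order of 0.32 for C4-C6. I commit to those and go to the distances.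

As reference for a finished bond I take C7-C2 at 1.57 Å at the product end of the path and C4-C6 at 1.57 Å at the path's product end. On the C7 side I read C7-C2 at 2.23 Å at the saddle point. The forecast of 2.12 Å for C7-C2 lay 0.11 Å too short. On the C4 side the optimised structure shows C4-C6 measuring 2.22 Å in the transition structure. The forecast of 2.36 Å for C4-C6 turned out 0.14 Å too long. The sulfonyl group on the alkene lies away from the diene (exo), and the other approach is not told here.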